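Student: How close can somebody get to the transition state of this reaction when only the drawn structures are at hand?

Tutor: Let us begin with what the forecaster could see, and what was hidden. It had the two reactants, `O[C:6](O)=[O:8]` and `C=[N:4][N:9]=C`, and the single product, `C=[N:4][C:6](O)(O)[O:8][N:9]=C`. It was also told which bonds change. C6-N4 forms, O8-N9 forms, and N9-N4 breaks, while the double bond C6-O8 drops to a single bond. The four reacting atoms C6, O8, N9 and N4 make a ring of four at the saddle point. No length, no bond order and no energy from any calculation was available to it.

From that, the forecaster reasoned that an exchange through a ring of four atoms is orbitally awkward, so that the barrier should be large. The forecaster thought that the lone pairs of the two hydroxyl groups on the acid carbon feed that carbon, and it reasoned that this would work against attack by the imine nitrogen. The forecaster judged the nitrogen-nitrogen bond to be weak, since the neighbouring lone pairs were thought to repel each other. In the forecaster's view that weakness should be the main thing that makes the step feasible at all. The forecaster argued that the bonds given up and the bonds won would about balance in energy. For the same reason it expected a central transition state, in which both new bonds would be stretched but clearly forming. The forecaster assumed that carbon-nitrogen bonding is the stronger kind, so the new carbon-nitrogen contact should be the shorter of the two.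

Now to the source of the numbers.

The RGD1 data set gives the saddle point and the energies: electronic energies at B3LYP-D3/TZVP in the gas phase, each side as the set optimised it, each molecule on its own. Ours, on the set's geometries, are the bond orders (Wiberg, IAO basis) and the IAO charges, at B3LYP-D3(BJ)/def2-SVP. The set assigned the saddle point to this reaction with a trained classifier, and it reports no path followed from it at a DFT level.

Take the geometry of the four-atom ring before anything else. The calculation gives C6-N4 at 1.50 Å and O8-N9 at 2.15 Å and N9-N4 at 2.08 Å at the transition state. The bond orders describe the same picture: the calculation gives C6-N4 with a bond order of 0.84 and O8-N9 with a bond order of 0.37, beside N9-N4 with a bond order of 0.40. On the two new bonds: C6-N4 is further along than O8-N9 at the transition state. On the average over the ring: the three forming and breaking bonds have made 61% of their change in bond order on average at the transition state.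

Next the energies. For the climb the calculation gives a barrier of 67.9 kcal/mol above the separate reactants. For the balance between the two sides it gives a reaction energy of 13.7 kcal/mol. At this level the calculation makes the step from the separate reactants more uphill than the near balance that was forecast. For the way back it gives a reverse barrier of 54.2 kcal/mol above the product.

With that we can go through the forecast item by item. On the new carbon-nitrogen bond: the blind forecast of 1.85 Å for C6-N4 at the transition state came out 0.35 Å too long. On the new oxygen-nitrogen bond: the forecast of 1.95 Å for O8-N9 came out 0.20 Å too short. On the position of the saddle point: the blind forecast that the transition state would be central does not hold: the saddle point is late. On the height of the climb: the blind forecast of 48.0 kcal/mol for the barrier came out 19.9 kcal/mol too low.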